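`[C:9]([NH:7]S(=O)(=O)C)(=[O:1])[CH:10]1[CH2:8][CH2:4][N:11]([CH2:12][CH2:2]1)[C:5]([C:3](C)(C)NC(c1c(=O)n(c2c(CCCCCC2)c1)CC1CCCCC1)=[O:6])=O`

This molecule joins its rings along one long arm: a cyclohexane hangs by a methylene from the nitrogen of a pyridone, a saturated carbon ring is fused to that pyridone, and an amide chain running through C3, which bears its methyl groups, ties the pyridone to a piperidine. `[C:9]([NH:7]S(=O)(=O)C)(=[O:1])[CH:10]1[CH2:8][CH2:4][N:11]([CH2:12][CH2:2]1)[C:5]([C:3](C)(C)NC(c1c(=O)n(c2c(CCCCCC2)c1)CC1CCCCC1)=[O:6])=O` The moving part is the piperidine ring C4-C8-C10-C2-C12-N11, with N11 acylated by C5 and C10 carrying the acyl sulfonamide through C9. What happens here is a piperidine ring leaving its chair. C9 on C10 is equatorial in the starting chair. Coordinates and energies were computed with the neural network potential OrbMol v2.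

The forecaster started from the familiar climb from chair to half-chair in a saturated ring, where several ring torsions pass near eclipsing at once, and took plain cyclohexane as the yardstick. N11, as an amide nitrogen nearly flat and conjugated with C5, seemed to soften the torsions around it and to give that end of the ring a head start, so the crest looked cheaper to reach. The eclipsing was judged to gather in the C8-C10 and C10-C2 bonds and their neighbours, where the carbon framework stayed fully tetrahedral. The acyl sulfonamide arm on C10 was thought to stay pseudo-equatorial through the crest and to add a small gauche and eclipsing penalty, which nudged the barrier up. The quaternary C3 was seen pressing against the hydrogens on C4 and C12, a strain present in the chair and partly relieved as the ring twisted, which took a little off again. H7 was pictured reaching for the amide oxygen O6 in a boat-like form, but that contact seemed to help the end state and not the poorly aligned crest, leaving the barrier almost untouched. The forecaster settled on a barrier somewhat below that of cyclohexane.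

The two minima are a chair and a boat-like form. The potential approximates ωB97M-V in def2-TZVPD. The distance H7···O6 goes from 4.2 Å through 4.6 Å at the transition state to 1.8 Å. The group joined through C10-C9 turns as well. The zero is the first minimum, with gas-phase electronic energy, save where noted. The crossing takes a climb of 10.0 kcal/mol in electronic energy to the saddle point, with 10.3 kcal/mol as the free energy of activation at 298 K (Grimme's treatment of low modes) alongside it. The path was followed from one initial conformer. The guess of 9.5 kcal/mol for the barrier in electronic energy proved 0.5 kcal/mol too low. The end lies at 0.0 kcal/mol in electronic energy against the start, which counts as level. In free energy at 298 K the end lies at 0.6 kcal/mol against the start. The total pucker of the ring moves from 0.56 Å through 0.55 Å in the transition structure to 0.74 Å. At the saddle point the departure from flat about C5-N11 comes to about 5°. Other ways out of this chair, and the other chair, were not computed.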